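`COC(=O)[C:8]1=[C:3](c2ccc(F)cc2)[N:1](C)[C:7](=[O:6])[C:5]1=[O:4]`

The bonds at stake, N1-C7 and C7-C5, stand in the reaction as drawn: `COC(=O)[C:8]1=[C:3](c2ccc(F)cc2)[N:1](C)[C:7](=[O:6])[C:5]1=[O:4]>>COC(=O)[C:8](/[C:3](c1ccc(F)cc1)=[N:1]/C)=[C:5]=[O:4].[C-:7]#[O+:6]`.

As drawn, from left to right, this step is a loss of carbon monoxide from a pyrrole-2,3-dione to an imidoylketene.

What is the reactant? It is a five-membered ring of the atoms N1, C3, C8, C5 and C7, with a double bond between C3 and C8. C7 is a carbonyl carbon bearing O6 and bonded to N1. C5 is a second carbonyl carbon bearing O4 and bonded to C8. The two carbonyl carbons are neighbours in the ring.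

Which bonds break? Two bonds break, N1-C7 and C7-C5, and both belong to the ring. C7 stands between N1 and C5, so these two breaks take C7 and O6 out of the ring as one unit, and the ring opens. No bond forms between two atoms that were unbonded in the reactant.

Which drawn bonds change their order? N1-C3 rises to a double bond. C8-C3 drops to a single bond. C5-C8 rises to a double bond. C7-O6 rises to a triple bond.

What sits at the reacting atoms throughout? N1 keeps its methyl group, C3 its para-fluorophenyl group and C8 its methyl ester group. C5 keeps O4.

What is new in the products? `[C-:7]#[O+:6]` is carbon monoxide, made of C7 and O6 alone. `C/[N:1]=[C:3](/[C:8](=[C:5]=[O:4])C(=O)OC)c1ccc(F)cc1` is an open chain with no ring left between these atoms, and it holds two new groupings: a ketene at C8, C5 and O4, and an imine at C3 and N1.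

Barriers from the reactant at its lowest located minimum, in electronic energy, in the gas phase, on geometries optimised at B3LYP-D3(BJ)/def2-SVP. Between M06-2X/def2-TZVP and ωB97M-V/def2-TZVP this step's barrier moves by 0.0 kcal/mol: from 42.8 kcal/mol to 42.8 kcal/mol. The 176 steps of its class computed alike show +0.1 kcal/mol in the median for that change, eight of ten between -0.3 kcal/mol and +0.5 kcal/mol: this step lies inside that span. A small median move, +0.1 kcal/mol: what counts on a next step of this class computed alike is the allowance, 0.4 kcal/mol around the barrier at M06-2X/def2-TZVP with the median added: it held in eight of ten or more of these steps. On this step itself 42.8 kcal/mol with the median added gives 42.9 kcal/mol, 0.1 kcal/mol from the 42.8 kcal/mol at ωB97M-V/def2-TZVP: within that allowance; with nothing added the two barriers lie 0.0 kcal/mol apart; this step is one of the 176 steps counted.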